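`C=[CH:1][O:9][NH:4][C:5](C)=O`

N4-C1 has to be made and C1-O9 has to be broken in `C=[CH:1][O:9][NH:4][C:5](C)=O>>C=[CH:1][N@@H+:4]([O-:9])[C:5](C)=O`. The bonds that change in this step: a carbon-nitrogen bond forms and a carbon-oxygen bond breaks; the members of its class, steps that start from one molecule, drawn from two public data sets and recomputed here, share this pattern. In the steps of one class the same bonds change and the same ones share an atom; the members have at most 10 non-hydrogen atoms. The reactant, `C=[CH:1][O:9][NH:4][C:5](C)=O`, is an open chain with no ring: an acetamide whose nitrogen, N4, bears one hydrogen and an oxygen atom, O9. C5 is the carbonyl carbon of the acetyl group on N4, and it carries a methyl group and the carbonyl oxygen. O9 is bonded in turn to C1, the inner carbon of a vinyl group; C1 bears one hydrogen and is joined by a double bond to a methylene end. O9 and N4 are neighbours in the reactant, so C1 passes from one atom to the adjacent one, a shift across a single link of the chain. In the product, `C=[CH:1][N@@H+:4]([O-:9])[C:5](C)=O`, the new bond is N4-C1. N4 now bears the vinyl group, the acetyl group, one hydrogen and O9; it carries a formal positive charge and is drawn as a stereocentre with a defined configuration. O9 is bonded to N4 alone and carries a formal negative charge, and the two formal charges cancel over the molecule. The geometries come from B3LYP-D3(BJ)/def2-SVP; the barriers, electronic energies in the gas phase, count from the minimum at the reactant end of the path. From B3LYP/def2-SVP to B3LYP-D3(BJ)/def2-SVP this step's barrier goes from 64.2 kcal/mol to 63.6 kcal/mol: by -0.6 kcal/mol. Eight of ten of the 120 steps of its class computed alike show a move between -1.8 kcal/mol and -0.2 kcal/mol, with a median of -0.8 kcal/mol: this step lies inside that span. The class moves by -0.8 kcal/mol in the median, by less than its allowance; on a single step the median may help or not; what carries over to a next step computed alike is the barrier at B3LYP/def2-SVP plus the class's median, with an allowance of 1.0 kcal/mol, as an estimate of the barrier at B3LYP-D3(BJ)/def2-SVP: it held in eight of ten or more of these steps. Left as it stands, this step's 64.2 kcal/mol at B3LYP/def2-SVP lies 0.6 kcal/mol from its barrier at B3LYP-D3(BJ)/def2-SVP; the sum with the median, 63.4 kcal/mol, is 0.2 kcal/mol off, within the allowance. This step is itself among the 120 steps counted.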